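How high is the barrier for `COC(OC)[C:8](/[CH:5]=[N:2]/C)=[N+:9]=[N-:7]>>COC(OC)[c:8]1[cH:5][n:2](C)[n:7][n:9]1`, and what does its transition state look like?

The forecaster thought at once of the electrons of the diazo unit and the imine, which would simply reorganise with six electrons moving along a conjugated chain. As drawn, from left to right, this step is a ring closure of an alpha-diazoimine to a 1,2,3-triazole.

Let us read the drawing slowly, as that thought came from it. C8 carries the dimethoxymethyl group and is also the carbon of the diazo unit, which runs from C8 through N9 to the terminal nitrogen N7. C5 is the carbon joined to C8, and a double bond links C5 to the imine nitrogen N2. N2 carries a methyl group. On the right, the product holds a five-membered ring. Walk round it from C8 and you meet C5, N2, N7 and N9, and then you are back at C8. The dimethoxymethyl group stays on C8, the methyl group stays on N2, and C5 keeps its hydrogen. N2-N7 is the one new bond of the drawing.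

Now follow the forecast, one thought after the other. The forecaster reasoned that rotation about C5-C8 would be the only preparation needed. That rotation should bring N2 and N7 to face each other. The forecaster assumed that the dimethoxymethyl group would do little to hinder the approach. The methyl group was thought to make N2 somewhat more nucleophilic. The main cost was expected to be the lost conformational freedom. A slight pyramidalisation at N2 and a bending of the diazo unit should add to it. The forecaster judged that these costs would make up the barrier.

The position of the transition state came from the other end of the step. The forecaster expected the forming aromatic ring to make the step strongly downhill. A step of that kind should reach its transition state well before the product geometry. N2 and N7 should still stand far apart there, and the lone pair of N2 should only be starting to overlap N7. The forecaster concluded that the transition state would be early. It also expected the forming bond to be well longer than the final bond in the ring.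

Now we can turn to the calculation, and we begin with the energies. Unless something else is named, an energy here is a free energy (harmonic, 1 M) at ωB97M-V/def2-TZVP on geometries from B3LYP-D3(BJ)/def2-SVP in the gas phase, and a barrier is counted from the reactant at its lowest located minimum. Across the whole step the calculation has a -25.0 kcal/mol reaction energy in free energy (harmonic, 1 M) between the separate, relaxed molecules of the two sides at ωB97M-V/def2-TZVP//B3LYP-D3(BJ)/def2-SVP in the gas phase. The path has a single stage.

How high is that single climb? The barrier in free energy (harmonic, 1 M) above the reactant at its lowest located minimum in the gas phase, always with the saddle point and the minima on both sides as optimised at B3LYP-D3(BJ)/def2-SVP, comes to 8.1 kcal/mol at B3LYP-D3(BJ)/def2-SVP, 8.0 kcal/mol at B3LYP/6-31G(d), 11.1 kcal/mol at M06-2X/6-311+G(d,p), 12.0 kcal/mol at M06-2X/def2-TZVP and 9.3 kcal/mol at ωB97M-V/def2-TZVP. The blind forecast of 12.0 kcal/mol for the barrier in free energy (harmonic, 1 M) above the reactant at its lowest located minimum at ωB97M-V/def2-TZVP//B3LYP-D3(BJ)/def2-SVP in the gas phase was 2.7 kcal/mol too high.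

What does a surrounding continuum do to the climb? Going from the gas phase to the SMD (solvation model based on density) continuum model of acetonitrile at B3LYP-D3(BJ)/def2-SVP, in electronic energy, moves the barrier, counted from the reactant at its lowest located minimum, by 0.0 kcal/mol, which counts as about the same. A second continuum offers one more comparison. Going from the gas phase to the SMD (solvation model based on density) continuum model of toluene at B3LYP-D3(BJ)/def2-SVP, in electronic energy, moves the barrier, counted from the reactant at its lowest located minimum, by 0.2 kcal/mol, which counts as about the same.

Next comes the geometry of the new link. The finished ring has N2-N7 measuring 1.35 Å at the product end of the path. The optimised saddle point has N2-N7 measuring 2.30 Å at the transition state. The forecast of 2.05 Å for N2-N7 was 0.25 Å too short.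

Last, we ask how the electrons stand at the saddle point. By bond order is meant the Wiberg bond order in the IAO basis, by charge the IAO charge, at B3LYP-D3(BJ)/def2-SVP. Take the two atoms that join. The calculation has N2 with a charge of -0.31 e at the reactant end of the path, beside N2 with a charge of -0.26 e at the transition state. The other atom comes with N7 with a charge of -0.08 e at the reactant end of the path, beside N7 with a charge of -0.05 e at the transition state.

Then the bonds themselves. The new link appears as N2-N7 with a bond order of 0.30. Put as a share of the whole way, N2-N7 has covered 20% of the way to its product bond order. Three of the remaining bonds of the chain are C5-C8 with a bond order of 1.17, N2-C5 with a bond order of 1.74 and N9-N7 with a bond order of 2.22. The blind forecast that the transition state would be early holds: this is an early transition state.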